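`Br[C:9]#[N+:8][O-:1].CC(C)OC(=O)[CH:4]=[CH2:3]`

Two bonds have to be made: C9-C4 forms and O1-C3 forms. Nothing is cut outright in this step. C9-N8 drops to a double bond, and C4-C3 drops to a single bond. The partners are `Br[C:9]#[N+:8][O-:1]`, a three-atom chain of oxygen, nitrogen and carbon with a bromine on the carbon end, and `CC(C)OC(=O)[CH:4]=[CH2:3]`, an alkene with an isopropyl ester group on C4 and a plain methylene end at C3. The carbon end of the chain meets the carbon that bears the ester; the oxygen end meets the methylene. The result is `CC(C)OC(=O)[C@H:4]1[C:9](Br)=[N:8][O:1][CH2:3]1`, a five-membered ring as drawn, with the bromine still on C9 and the ester still on C4.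

At the saddle point the reacting atoms form a ring of five atoms, and the ester carbonyl group is s-cis to the reacting C4-C3 double bond. That saddle point and the minima on both sides were optimised at B3LYP-D3(BJ)/def2-SVP; every other level is a single point on those same structures.

How high is the barrier, what does ring closure give back, and how does each number depend on the level chosen? A word on bookkeeping: energies are given in electronic energy at B3LYP-D3(BJ)/def2-SVP in the gas phase, unless something else is named, and a barrier is counted from the separated molecules. On its own geometries the calculation finds a barrier of 3.5 kcal/mol in electronic energy above the separated molecules at B3LYP-D3(BJ)/def2-SVP in the gas phase. For the ring closure itself it returns a reaction energy of -48.3 kcal/mol in electronic energy between the separate, relaxed molecules of the two sides at B3LYP-D3(BJ)/def2-SVP in the gas phase.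

Now the other levels, one name at a time. Next in line stands a barrier of 4.2 kcal/mol in electronic energy above the separated molecules at PBE0-D3(BJ)/def2-SVP//B3LYP-D3(BJ)/def2-SVP in the gas phase. As for the shift, going from B3LYP-D3(BJ)/def2-SVP to PBE0-D3(BJ)/def2-SVP//B3LYP-D3(BJ)/def2-SVP, in electronic energy in the gas phase, moves the barrier, counted from the separated molecules, by 0.7 kcal/mol, which counts as about the same. The same name with the second basis set yields a barrier of 5.9 kcal/mol in electronic energy above the separated molecules at PBE0-D3(BJ)/def2-TZVP//B3LYP-D3(BJ)/def2-SVP in the gas phase. Here going from B3LYP-D3(BJ)/def2-SVP to PBE0-D3(BJ)/def2-TZVP//B3LYP-D3(BJ)/def2-SVP, in electronic energy in the gas phase, raises the barrier, counted from the separated molecules, by 2.5 kcal/mol. Its companion number is a reaction energy of -52.8 kcal/mol in electronic energy between the separate, relaxed molecules of the two sides at PBE0-D3(BJ)/def2-TZVP//B3LYP-D3(BJ)/def2-SVP in the gas phase.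

Then comes a barrier of 7.4 kcal/mol in electronic energy above the separated molecules at M06-2X/6-31G(d)//B3LYP-D3(BJ)/def2-SVP in the gas phase. Against the starting level, going from B3LYP-D3(BJ)/def2-SVP to M06-2X/6-31G(d)//B3LYP-D3(BJ)/def2-SVP, in electronic energy in the gas phase, raises the barrier, counted from the separated molecules, by 4.0 kcal/mol. For the product side this single point has a reaction energy of -59.0 kcal/mol in electronic energy between the separate, relaxed molecules of the two sides at M06-2X/6-31G(d)//B3LYP-D3(BJ)/def2-SVP in the gas phase.

One level remains, with a barrier of 8.2 kcal/mol in electronic energy above the separated molecules at ωB97X-D/def2-SVP//B3LYP-D3(BJ)/def2-SVP in the gas phase. In this case going from B3LYP-D3(BJ)/def2-SVP to ωB97X-D/def2-SVP//B3LYP-D3(BJ)/def2-SVP, in electronic energy in the gas phase, raises the barrier, counted from the separated molecules, by 4.7 kcal/mol.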